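`C[N+:5](C)([O-:6])[CH2:4]/[CH:1]=[CH:9]/c1ccncc1`

Two methyl groups and an oxygen sit on the nitrogen N5, and a pyridine ring sits on the alkene carbon C9, in `C[N+:5](C)([O-:6])[CH2:4]/[CH:1]=[CH:9]/c1ccncc1>>C[N:5](C)[O:6][C@H:9](c1ccncc1)[CH:1]=[CH2:4]`. As drawn, from left to right, this step is a [2,3]-Meisenheimer rearrangement of an allylic amine oxide.

What does the reactant hold at each reacting atom? In `C[N+:5](C)([O-:6])[CH2:4]/[CH:1]=[CH:9]/c1ccncc1`, N5 carries the formal positive charge and O6 the formal negative charge. N5 is bonded to the methylene carbon C4, C4 is bonded to C1, and C1 is joined by a double bond to C9. C9 bears one hydrogen and is attached to the ring carbon opposite the pyridine nitrogen.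

Which bonds change? C9-O6 forms and C4-N5 breaks. C1-C4 rises to a double bond, and C9-C1 drops to a single bond.

What is new in the product? `[CH2:4]=[CH:1][C@H:9]([O:6][N:5](C)C)c1ccncc1` ends in a vinyl group made up of C1 and C4. C9 is a stereocentre that carries O6. N5 and O6 are uncharged.

Electronic energies in the gas phase, barriers from the reactant at its lowest located minimum; both levels on geometries from B3LYP-D3(BJ)/def2-SVP.

9.0 kcal/mol at B3LYP-D3(BJ)/def2-SVP, 11.5 kcal/mol at B3LYP-D3(BJ)/def2-TZVP: this step's barrier moves by +2.5 kcal/mol between the two.

Eight of ten of the 33 steps of its class computed alike show a move between +1.1 kcal/mol and +3.2 kcal/mol, with a median of +2.4 kcal/mol: this step lies inside that span.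

For a next step of this class computed alike, add the class's median to its barrier at B3LYP-D3(BJ)/def2-SVP and allow 1.3 kcal/mol either way for the barrier at B3LYP-D3(BJ)/def2-TZVP: of the steps counted, eight of ten or more bear that out.

This step's own two misses: 2.5 kcal/mol with nothing added, 0.1 kcal/mol with the median added (11.4 kcal/mol against 11.5 kcal/mol); the second is within the allowance.

The 33 steps counted include this step. On the same geometries the more reliable ωB97M-V/def2-TZVP gives this step a barrier of 20.3 kcal/mol.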